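`C[C:5]([O:9][C@H:2](c1ccco1)[CH:3]=[CH2:1])=[CH2:8]>>C[C:5](=[O:9])[CH2:8][CH2:1]/[CH:3]=[CH:2]/c1ccco1`

`C[C:5]([O:9][C@@H:2](c1ccc(Br)cc1)[CH:3]=[CH2:1])=[CH2:8]>>C[C:5](=[O:9])[CH2:8][CH2:1]/[CH:3]=[CH:2]/c1ccc(Br)cc1`

One class holds both reactions shown: taken from left to right as drawn, either one is a Claisen-type [3,3]-sigmatropic rearrangement of an allyl vinyl or allyl aryl ether, sulfide or amine.

The two drawings differ in the group on C2: the 2-furyl group in the 2-furyl member and the 4-bromophenyl group in the 4-bromophenyl member. The labelled atoms and their bonds are the same in both reactions.

Left-hand side: an open-chain ether. O9 links C2 to C5, C5 also carries a methyl group and the methylene end C8, and C2 also carries C3, which leads to the methylene end C1. Right-hand side: an open-chain ketone with its carbonyl at C5 and an alkene at the other end of the chain, drawn trans.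

The bonds to note: C8-C1 forms, and it is the new link in the carbon chain. O9-C2 breaks, and O9 is then attached to C5 alone. C5-O9 rises to a double bond. C2-C3 rises to a double bond. C8-C5 drops to a single bond. C3-C1 drops to a single bond.

The changed group sits on C2 on each side, directly on an atom whose bonds change: an ether carbon on the left, an alkene carbon on the right. The bromine stands further off, on the ring carbon opposite the one attached to C2. In the 2-furyl member, the ring oxygen is next to the ring carbon attached to C2.

The structures of reactants and products were optimised once, in the gas phase, and both media use them; reaction energies are ranked with their signs, the more negative being the lower, and not ranked at 1.0 kcal/mol or less apart; the four reaction energies are electronic energies, computed at B3LYP-D3(BJ)/def2-SVP; for both members the reaction energy is taken between the reactant and the product, each at its lowest located minimum, right-hand side less left-hand side.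

The 2-furyl member's reaction energy in the gas phase amounts to -27.4 kcal/mol, the 4-bromophenyl member's to -23.7 kcal/mol; the two differ by 3.7 kcal/mol, with the 2-furyl member the lower.

Taken in a conductor-like polarizable continuum model of toluene, the reaction energy is -28.5 kcal/mol in the 2-furyl member's case and -24.8 kcal/mol in the 4-bromophenyl member's; the two differ by 3.7 kcal/mol, with the 2-furyl member the lower.

The difference, the 4-bromophenyl member's reaction energy less the 2-furyl member's, is what a formal exchange would cost or give: the 4-bromophenyl member's reaction forwards together with the 2-furyl member's backwards.

Putting the conductor-like model of toluene in place of the gas phase shifts the 2-furyl member's reaction energy by -1.1 kcal/mol and the 4-bromophenyl member's by -1.1 kcal/mol; the difference is +3.7 kcal/mol both times: unchanged to the tenth.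

Within the class (1,477 counted pairs from 1,515 reactions), this change of medium shifts a reaction energy by 0.6 kcal/mol and the difference within a pair by 0.3 kcal/mol, median sizes; in eight pairs out of ten the difference changes by at most 0.6 kcal/mol; 1,083 pairs can be ranked in the gas phase, and in the conductor-like model of toluene the ranking is unchanged in 1,015, reversed in none and lost, as too close, in 68; that count includes this pair.

If a further pair from the class is to be judged, no correction is applied: the difference in the gas phase is taken over in the conductor-like model of toluene, and eight times out of ten that misses by 0.6 kcal/mol or less; the lower member stays the lower in 1,015 of 1,083 pairs that can be ranked; the 0.3 kcal/mol of a difference compares with 0.6 kcal/mol for a reaction energy on its own: at least double; whether the continuum model is right in itself, these counts do not say.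

The rule holds exactly here: the difference is the same to the tenth at both settings; and the 2-furyl member keeps the lower reaction energy from the gas phase to the conductor-like model of toluene.

How often such an estimate holds was counted on some computed cases of the class; for further cases it may hold less often.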